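Two drawings open the case: the first reaction, `C[C:6](=[CH2:14])[CH:8]1N[CH:2]1N.[H][H]>>C[C:6]([CH3:14])=[CH:8]N[CH2:2]N`, and the second reaction, `[CH2:7]=[CH2:1].[H]/N=[C:10](/N)[C:11](=O)CC>>[H]/N=[C:10](/N)[CH2:7][CH2:1][C:11](=O)CC`. Which stands higher, the barrier for a hydrogen molecule opening a ring that holds a nitrogen or the barrier for ethylene pushing into the carbon-carbon bond beside a ketone, and is the answer the same in electronic energy and in free energy?

A sceptic starts by counting atoms. Take the hydrogen addition. The organic partner is a three-membered ring of C2, C8 and an unlabelled nitrogen. C2 bears an amino group. C8 bears a branch that begins at C6, and C6 holds a methyl group and a double bond to the methylene end C14. The other partner is a hydrogen molecule, Ha and Hb. Five carbons and two nitrogens stand in the ring compound, and the product drawing has five carbons and two nitrogens again, so no heavy atom has gone missing.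

Now the bonds, one at a time. C2-C8 breaks, and the ring is open. Ha-Hb breaks too. C2-Ha forms and C14-Hb forms, which puts one hydrogen on C2 and the other on C14. C14-C6 drops to a single bond and C6-C8 rises to a double bond. Check the ends of that chain. C14 is a methylene end in the reactant and a methyl group in the product, so C6 carries two methyl groups in the product. C2 holds one hydrogen in the ring and two in the product, and it keeps its amino group. The ring nitrogen keeps both its bonds to carbon and stands as the link between C8 and C2, so the three-membered ring has become an open chain. The changing bonds run round a closed loop: at the transition state the reacting atoms C2, C8, C6, C14, Hb and Ha form a ring of six atoms.

The ethylene insertion gets the same audit. Ethylene is C7 and C1, joined by a double bond. In its partner, C10 carries an amino group and an imine nitrogen with its hydrogen. C10 is bonded to C11, and C11 is a ketone carbon with an ethyl group on it. That partner holds four carbons, two nitrogens and an oxygen. Add the two carbons of ethylene and the product drawing is matched atom for atom: six carbons, two nitrogens and an oxygen.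

C11-C10 breaks. C1-C11 forms and C7-C10 forms. C1-C7 drops to a single bond. Ethylene has become a bridge of two methylene groups, with C7 on C10 and C1 on C11. The amino group and the imine stay on C10, and the ketone oxygen and the ethyl group stay on C11. At the transition state the reacting atoms C1, C7, C10 and C11 form a ring of four atoms.

Now lay the drawings side by side. In each, a single bond between carbons breaks, a double bond between carbons drops to a single bond, and two new bonds form. The hydrogen addition also breaks the bond between its two hydrogens and leaves a double bond between carbons in a new place. The insertion ends with its carbon-carbon double bond gone, and its product keeps the imine and the ketone. One reaction starts from a drawn ring, and the other has no ring in any drawn molecule. Both products are open chains holding every atom of their starting materials. Where the bonds to hydrogen sit is the next line to check: in the first reaction a hydrogen is among the atoms whose bonds form or break, in the second reaction none is; both start from two molecules and end as one; the two are paired because their electronic barriers lie within 5.0 kcal/mol, their heavy atoms within three, they share no molecule and are not of one class.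

Back in the drawings, the ketone oxygen, the ethyl group and both nitrogens of the insertion keep their places, and the amino group of the ring compound stays on its carbon.

The level is ωB97M-V/def2-TZVP on geometries from B3LYP-D3(BJ)/def2-SVP in the gas phase throughout; each barrier is counted from the separated molecules. Zero-point and thermal terms come from a frequency calculation at B3LYP-D3(BJ)/def2-SVP, at 298.15 K. The barrier of the first reaction, kind by kind, in kcal/mol: 63.5 (electronic energy), 65.1 (with zero-point energy), 63.3 (enthalpy), 72.2 (free energy, harmonic, 1 atm), 70.2 (free energy, low modes after Grimme, 1 M). The barrier of the second reaction, kind by kind, in kcal/mol: 62.5 (electronic energy), 64.1 (with zero-point energy), 62.7 (enthalpy), 77.2 (free energy, harmonic, 1 atm), 74.5 (free energy, low modes after Grimme, 1 M). From 1 atm to 1 M both free-energy barriers fall by 1.9 kcal/mol at 298.15 K (RT ln 24.46): in each reaction two molecules become one saddle point. Apart from the standard state, the last step moves the first reaction's barrier by -0.1 and the second's by -0.8 kcal/mol: the low modes' treatment after Grimme. In electronic energy the two barriers lie within 1.0 kcal/mol of each other; in free energy (low modes after Grimme, 1 M) the second reaction's is the higher by 4.3 kcal/mol. Zero-point energy gives 0.0, the step to enthalpy -0.4, the step to free energy -5.6 and the last step +0.7 kcal/mol to the first reaction's barrier less the second's: in sum -5.3 kcal/mol, from +1.0 kcal/mol in electronic energy to -4.3 kcal/mol in free energy (low modes after Grimme, 1 M); a plus raises the first reaction's barrier against the second's. No other step moves the gap as far as the step to free energy does; among pairs of this kind (a hydrogen at the changing bonds in one reaction alone; both from two molecules to one) chosen as this one is, computed alike, in which one step leads at all, it is that step in 42 of every 100; the parts of the step to free energy and of the last step have opposite signs. Going from enthalpy to free energy (harmonic, 1 atm) moves the second reaction's barrier by +14.5 and the first reaction's by +8.9 kcal/mol: the second reaction's step is the higher by 5.6 kcal/mol. Of the first reaction's step of +8.9 kcal/mol from enthalpy to free energy (harmonic, 1 atm), translation gives +8.4, rotation +0.9, the vibrations -0.4 kcal/mol. The second reaction's step from enthalpy to free energy (harmonic, 1 atm), +14.5 kcal/mol, by its parts: +10.5 from translation, +4.4 from rotation, -0.4 kcal/mol from vibrations. The gap between the two steps comes from the motion of whole molecules (translation and rotation): 5.6 kcal/mol; in the vibrations the two steps differ by no more than 0.5 kcal/mol; in 82 of 100 pairs of this kind in which this step leads the larger of the two differences comes from the motion of whole molecules. In 67 of 100 pairs of this kind the zero-point step is the lower where a hydrogen is among the atoms whose bonds form or break; in this pair the two zero-point steps are about the same; here every pair of the kind is counted, whichever step leads, and only the two zero-point steps are compared.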